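`[Pd+:1]([c:5]1ccc(cc1)CN1C(N(C(=O)C1)Cc1ccc(C(=O)NO)cc1)=O)(<-[OH:3][B-:2]([c:4]1ccc(cc1)F)(O)O)<-[P:6](C(C)C)(C(C)C)C(C)C`

Two aryl groups share this step: the fluorophenyl ring is bonded to B2 through C4, and the ring bearing the hydantoin and the hydroxamic acid tail is bonded to Pd1 through C5. Your question was how much it costs the fluorophenyl group to cross to palladium.

`[Pd+:1]([c:5]1ccc(cc1)CN1C(N(C(=O)C1)Cc1ccc(C(=O)NO)cc1)=O)(<-[OH:3][B-:2]([c:4]1ccc(cc1)F)(O)O)<-[P:6](C(C)C)(C(C)C)C(C)C>>[Pd:1]([c:4]1ccc(F)cc1)(<-[OH:3][B:2](O)O)([c:5]1ccc(CN2C(N(C(C2)=O)Cc2ccc(C(NO)=O)cc2)=O)cc1)<-[P:6](C(C)C)(C(C)C)C(C)C`

What happens here is an aryl transfer from boron to palladium (a transmetalation). At the start C4 is bound to B2 and already reaches the fourth site on Pd1. Boron also carries O3 and two further hydroxyl groups, and O3 gives both electrons to Pd1, which bears a positive charge in the drawing. The phosphine is triisopropylphosphine, bound through P6. Behind both energies and geometries stands OrbMol v2, which is a neural network potential.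

Seeing only the drawing, the forecaster judged palladium a cationic, electron-poor centre and the four-coordinate boron an ate centre, its aryl group already rich in electrons and its C4-B2 bond polarised towards carbon. With O3 tethering boron to palladium and C4 already in the open site opposite P6, the forecaster reckoned that little reorganisation was needed. The forecaster took charge neutralisation and the relaxation of boron from tetrahedral to trigonal as the driving force. Against this, the forecaster weighed the strongly donating phosphine opposite the new bond, which was thought to keep Pd1-C4 long, and the strained four-membered ring through Pd1, O3, B2 and C4. The para fluorine was judged to weaken the ipso carbon only a little, and the distant ring and tail were counted as spectators. The forecaster therefore settled on a modest barrier and a fairly synchronous saddle point.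

Now the calculation. C4 leaves B2 for Pd1. Pd1-C4 goes from 2.33 Å at the start to 2.15 Å at the saddle point and to 2.04 Å at the end. For the forming bond at the saddle point the guess was 2.28 Å, 0.13 Å too long. C4-B2 goes from 1.65 Å at the start to 2.02 Å at the saddle. The guess for the breaking bond at the transition state, 1.83 Å, came out 0.19 Å too short. At the saddle point the four atoms on Pd1 pair off, C4 across from P6 and O3 across from C5. Around that exchange, Pd1-C5 stays at 1.97 Å throughout, and Pd1-P6 is 2.26 Å at the start, 2.32 Å in the transition state and 2.39 Å at the end. At the start Pd1-O3 is 2.14 Å, at the transition state 2.17 Å. B2-O3 is 1.55 Å at the start, 1.47 Å at the saddle point and 1.40 Å at the end. At the transition state the total of the angles between the oxygens at B2 comes to 342°; it is 329° at the start and 360° at the end.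

Numbers mean gas-phase electronic energy, counted from the starting minimum, unless noted. The answer to your question is a climb of 12.8 kcal/mol in electronic energy to the saddle point. The path started from a single starting conformer. On the barrier in electronic energy the forecaster offered 9.0 kcal/mol, which is 3.8 kcal/mol too low. The potential imitates ωB97M-V with def2-TZVPD. The companion figure is 12.0 kcal/mol as the free energy of activation at 298 K (low modes after Grimme). The end lies at 0.1 kcal/mol in electronic energy against the start, which counts as level. In free energy at 298 K the end lies at -1.5 kcal/mol against the start. In the end structure the boric acid remains on Pd1 through O3, and both aryl groups sit on the metal. Just this one step of the cycle was calculated.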